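Picture what the forecaster had in front of it: the drawn reactant `O=[C:5](O)[O:1][CH2:6][OH:2]`, the two drawn products `[O:1]=[CH2:6]` and `O=[C:5](O)[OH:2]`, and the list of bonds that change. What did it lack? Every computed length, bond order and energy.

You can read the step off the drawings yourself. In the reactant O1 joins C5 to C6, and C6 carries the hydroxyl oxygen O2. In the products O2 sits on C5, with its hydrogen, and O1 belongs to the carbonyl group of the small fragment. C5-O2 forms. C5-O1 breaks, and C6-O2 breaks. The reacting atoms C5, O1, C6 and O2 make a ring of four atoms at the transition state.

How did the forecaster get from there to a barrier? The forecaster reasoned that an exchange of two single bonds inside so small a ring should be expensive. It reasoned that O2 would become oxonium-like, since it keeps its hydrogen while C6 has not let it go. In the forecaster's view C5 would be a weak electrophile, because two oxygens donate into it. Some relief was expected from C6, which could take on cationic character supported by O1. The forecaster thought that such a separation of charge would find poor support without a surrounding medium, so it expected a high barrier. For the geometry, the forecaster expected C6-O2 to be considerably stretched and C5-O2 to be partly made. The forecaster judged that both changes would stand near their middle, so it expected a central transition state.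

The saddle point and the energies are the RGD1 data set's: electronic energies at B3LYP-D3/TZVP in the gas phase, each side as the set optimised it, each molecule on its own. The set assigned the saddle point to this reaction with a trained classifier and reports no path followed from it at a DFT level. Bond orders (Wiberg, IAO basis) and IAO charges are ours, at B3LYP-D3(BJ)/def2-SVP on the set's geometries.

Where does O2 sit at the saddle point? The optimised structure has a C5-O2 distance of 1.65 Å at the transition state. On this new bond, the forecast of 1.85 Å for C5-O2 came out 0.20 Å too long. And the bond that O2 gives up? The same structure shows a C6-O2 distance of 1.70 Å. The forecast of 1.90 Å for C6-O2 came out 0.20 Å too long. The third bond of the ring completes the geometry: C6-O2 at the transition state, 1.70 Å, is shorter than C5-O1, 1.86 Å.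

How far has each bond changed in bond order? Take them one by one: C5-O2 has made 53% of its change in bond order at the transition state, and C6-O2 has made 44% of its change in bond order. For the ester bond, C5-O1 has made 65% of its change in bond order. You can also take the mean: on average the three forming and breaking bonds stand at 54% of their change in bond order. That brings you to the look of the saddle point, where the blind forecast that the transition state would be central holds: the transition state is central.

Now the energies. For the step as a whole the calculation finds a reaction energy of 26.6 kcal/mol. The way back has a reverse barrier of 37.1 kcal/mol above the separate products. What does the forward direction cost? The computed answer is a barrier of 63.8 kcal/mol above the reactant. Against that figure, the blind forecast of 55.0 kcal/mol for the barrier came out 8.8 kcal/mol too low.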